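`CC(=O)[C:4]#[N+:7][O-:9].O=[N+]([O-])/[CH:5]=[CH:3]/C1CC1`

Study notes on one cycloaddition. At the transition state the reacting atoms make up a ring of five, C4, N7, O9, C3 and C5, and they come from this reaction: `CC(=O)[C:4]#[N+:7][O-:9].O=[N+]([O-])/[CH:5]=[CH:3]/C1CC1>>CC(=O)[C:4]1=[N:7][O:9][C@@H:3](C2CC2)[C@@H:5]1[N+](=O)[O-]`.

Partners next. The nitrile oxide is `CC(=O)[C:4]#[N+:7][O-:9]`: C4 carries an acetyl group and is triple-bonded to N7, N7 bears a formal plus charge, and O9 sits at the end of the chain with a formal minus charge. The other partner is `O=[N+]([O-])/[CH:5]=[CH:3]/C1CC1`: C5 and C3 share a double bond, C5 carries the nitro group and one hydrogen, and C3 carries the cyclopropyl ring and one hydrogen.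

The chain of C4, N7 and O9 has two ends and the double bond has two ends, so two pairings can be drawn. Which one does the product have? Reading `CC(=O)[C:4]1=[N:7][O:9][C@@H:3](C2CC2)[C@@H:5]1[N+](=O)[O-]`, C4 is bonded to C5, the carbon with the nitro group, and O9 is bonded to C3, the carbon with the cyclopropyl ring. So C4-C5 forms and O9-C3 forms, in the same step. Along the way C4-N7 drops to a double bond and C5-C3 drops to a single bond. N7-O9 is drawn single on both sides.

The ring of the product has five atoms: C4 is double-bonded to N7, N7 is joined to O9, O9 to C3, C3 to C5, and C5 back to C4. The acetyl group stays on C4, the nitro group on C5 and the cyclopropyl ring on C3, all three outside that ring. The formal charges on N7 and O9 are gone in the product, while the nitro group keeps its own pair. C3 and C5 each keep one hydrogen and are drawn as stereocentres.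

Each number in a solvent rests on single points at the gas-phase geometries, in electronic energy at B3LYP-D3(BJ)/def2-SVP, and is set against the gas phase; the barrier is counted from the complex of the two partners; up to 0.5 kcal/mol counts as about the same.

For this step the calculation finds a barrier of 17.9 kcal/mol in the gas phase.

For acetonitrile, the conductor-like model lowers the barrier by 1.7 kcal/mol; SMD lowers it by 1.6 kcal/mol.

For toluene, the conductor-like model lowers the barrier by 0.8 kcal/mol; SMD leaves it unchanged to the tenth of a kcal/mol: the second counts as about the same as in the gas phase.

In the conductor-like model the barrier comes out 0.9 kcal/mol lower in acetonitrile than in toluene.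

By charge is meant the IAO charge.

The labelled atoms are C4, N7 and O9 of the nitrile oxide and C5 and C3 of the alkene, and at them C4-C5 forms, O9-C3 forms, C4-N7 drops to a double bond and C5-C3 drops to a single bond.

The labelled atoms bear 0.18 e less charge, whatever its sign, at the transition state than at the reactant end of the path.

Take 100 steps computed alike whose labelled atoms bear over 0.10 e less charge, signs aside, at the transition state: acetonitrile in the conductor-like model lowers the barrier in 31 of them, leaves it about the same in 35 and raises it in 34; this step is among the 31 with the lower barrier; in SMD acetonitrile lowers this step's barrier.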